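Look at the step as drawn, `CO/[CH:1]=[CH:6]/[CH:11]=[CH:9]\[CH:2]=[CH:4]/[CH2:10]C(F)(F)F>>CO[CH2:1]\[CH:6]=[CH:11]/[CH:9]=[CH:2]\[CH:4]=[CH:10]\C(F)(F)F`, and start at its two ends. C1 carries the methoxy group and stands in a double bond to C6. C10 is a saturated carbon that carries the trifluoromethyl group and H10, and it is joined to C4. What has to change? The H10-C1 bond forms and the H10-C10 bond breaks. Along the chain, C6-C1, C9-C11 and C4-C2 each drop to a single bond, while C11-C6, C2-C9 and C10-C4 each rise to a double bond. As drawn, from left to right, this step is a [1,7]-sigmatropic hydrogen shift.

How high should the barrier be? The forecaster reasoned that the two cis double bonds in the middle of the chain would keep the ends close together. The coiling of the chain should then be easy. The forecaster argued that the methoxy end and the trifluoromethyl end would give the moving hydrogen some hydridic character. That should lower the barrier relative to an unsubstituted triene. And the reaction energy? The forecaster reasoned that the reactant would enjoy conjugation of the oxygen lone pair with the triene. That stabilization should be lost in the product, with the oxygen on a saturated carbon. The move of the trifluoromethyl group onto a vinylic carbon was thought to be roughly neutral. The forecaster concluded that the product should lie above the reactant.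

Now to the calculation. The level is ωB97M-V/def2-TZVP//B3LYP-D3(BJ)/def2-SVP in the gas phase and the energies are given in electronic energy, unless something else is named; a barrier is counted from the reactant at its lowest located minimum. The saddle point shows a barrier in electronic energy above the reactant at its lowest located minimum at ωB97M-V/def2-TZVP//B3LYP-D3(BJ)/def2-SVP in the gas phase that comes to 33.0 kcal/mol. The blind forecast of 22.0 kcal/mol for the barrier in electronic energy above the reactant at its lowest located minimum at ωB97M-V/def2-TZVP//B3LYP-D3(BJ)/def2-SVP in the gas phase lies 11.0 kcal/mol under the calculated value.

What becomes of that number once you leave the bare electronic energy? One step on, you meet a barrier in electronic energy with zero-point energy above the reactant at its lowest located minimum at ωB97M-V/def2-TZVP//B3LYP-D3(BJ)/def2-SVP in the gas phase that comes to 29.6 kcal/mol. The next kind of energy brings a barrier in enthalpy above the reactant at its lowest located minimum at ωB97M-V/def2-TZVP//B3LYP-D3(BJ)/def2-SVP in the gas phase that comes to 29.1 kcal/mol. Move on to free energy and you read a barrier in free energy (harmonic, 1 atm) above the reactant at its lowest located minimum at ωB97M-V/def2-TZVP//B3LYP-D3(BJ)/def2-SVP in the gas phase that comes to 31.3 kcal/mol.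

What about the soft vibrations? Low modes after Grimme means that each vibration's entropy lies between that of a harmonic oscillator and that of a free rotor, the softer vibration closer to the rotor, while zero-point energy and enthalpy stay harmonic. That treatment gives a barrier in free energy (low modes after Grimme, 1 atm) above the reactant at its lowest located minimum at ωB97M-V/def2-TZVP//B3LYP-D3(BJ)/def2-SVP in the gas phase that comes to 30.6 kcal/mol. And the standard state? Switching it brings you to a barrier in free energy (harmonic, 1 M) above the reactant at its lowest located minimum at ωB97M-V/def2-TZVP//B3LYP-D3(BJ)/def2-SVP in the gas phase that comes to 31.3 kcal/mol and a barrier in free energy (low modes after Grimme, 1 M) above the reactant at its lowest located minimum at ωB97M-V/def2-TZVP//B3LYP-D3(BJ)/def2-SVP in the gas phase that comes to 30.6 kcal/mol.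

Where does the step lead? The path ends with a 6.5 kcal/mol reaction energy in electronic energy between the minima at the two ends of the path at ωB97M-V/def2-TZVP//B3LYP-D3(BJ)/def2-SVP in the gas phase. You can also quote a 7.5 kcal/mol reaction energy in electronic energy between the minima at the two ends of the path at B3LYP-D3(BJ)/def2-SVP in the gas phase. Another count gives an 8.8 kcal/mol reaction energy in electronic energy between the separate, relaxed molecules of the two sides at ωB97M-V/def2-TZVP//B3LYP-D3(BJ)/def2-SVP in the gas phase. The blind forecast of 3.0 kcal/mol for the reaction energy in electronic energy between the separate, relaxed molecules of the two sides at ωB97M-V/def2-TZVP//B3LYP-D3(BJ)/def2-SVP in the gas phase lies 5.8 kcal/mol under the calculated value.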